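Seeing `CC(C)(C)[C:7]1=[CH:4]C[CH:9]=[CH:6]1.FC(F)[CH:5]=[O:8]>>CC(C)(C)[C:7]1=[CH:6][C@H:9]2C[C@@H:4]1[C@@H:5](C(F)F)[O:8]2`, the forecaster judged the carbonyl carbon C5 to be strongly electrophilic. As drawn, from left to right, this step is a hetero-Diels-Alder reaction of a diene with a heterodienophile. Partner A is `CC(C)(C)[C:7]1=[CH:4]C[CH:9]=[CH:6]1`, which bears C4, C6, C7 and C9, and partner B is `[O:8]=[CH:5]C(F)F`, which bears C5 and O8.

Read from the drawing, partner A is a five-membered ring in which the tert-butyl group stands on C7. C7 is doubly bonded to C4, C6 is doubly bonded to C9, and a methylene carbon joins C4 to C9 on the other side of the ring. Partner B carries the difluoromethyl group on C5, and C5 is doubly bonded to O8. C4 and C9 are the two ends of the diene, and C5 and O8 are the two atoms of the carbonyl group that meet them. Two bonds form, C4-C5 and C9-O8. In the drawn product C7-C6 rises to a double bond, while C4-C7, C6-C9 and C5-O8 each drop to a single bond. The methylene carbon then bridges C4 and C9.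

The forecaster reasoned that the difluoromethyl group would pull electron density away from C5. It reasoned that the oxygen would polarise the double bond away from that carbon as well. The forecaster argued that alkyl substitution would raise the electron density of the diene at C4. The forecaster concluded that C4-C5 would be much the shorter of the two forming bonds at the saddle point, and that C9-O8 would stay long, closer to a contact than to a bond.

The forecaster reasoned that an aldehyde without a catalyst would be a demanding reactant toward a cyclopentadiene ring. It reasoned that the electron-poor carbonyl and the electron-rich alkylated diene would narrow the frontier gap, and that the ring would hold the diene in the reactive conformation. The forecaster weighed these points against each other to reach a value for the barrier. The forecaster assumed that the step would be strongly exothermic and highly asynchronous, and that such a step would have an early transition state.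

The calculation allows these questions to be taken one at a time. The path has a single stage. At the transition state the reacting atoms form a ring of six atoms, and the arrangement is endo with the difluoromethyl group as the reference group.

The energy of the step comes next. Unless something else is named, barriers are counted from the separated molecules and given in electronic energy, in the gas phase, at ωB97M-V/def2-TZVP//B3LYP-D3(BJ)/def2-SVP. Over the whole step the calculation has a reaction energy that comes to -19.6 kcal/mol in electronic energy between the separate, relaxed molecules of the two sides at ωB97M-V/def2-TZVP//B3LYP-D3(BJ)/def2-SVP in the gas phase. The climb to the transition state comes out as a 13.2 kcal/mol barrier in electronic energy above the separated molecules at ωB97M-V/def2-TZVP//B3LYP-D3(BJ)/def2-SVP in the gas phase. The blind forecast of 16.0 kcal/mol for the barrier in electronic energy above the separated molecules at ωB97M-V/def2-TZVP//B3LYP-D3(BJ)/def2-SVP in the gas phase lies 2.8 kcal/mol over the calculated value.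

The frontier orbitals of the two molecules offer two pairings. Of these, the gap from the HOMO of partner A to the LUMO of partner B at B3LYP-D3(BJ)/def2-SVP, 4.0 eV, is smaller than the gap from the HOMO of partner B to the LUMO of partner A at B3LYP-D3(BJ)/def2-SVP, 7.4 eV.

Both forming bonds can be read directly from the optimised geometry. The optimised structure has C4-C5 measuring 1.97 Å at the transition state. The forecast of 2.10 Å for C4-C5 is 0.13 Å longer than the calculated value and counts as a hit. On the oxygen side the same structure has C9-O8 measuring 2.12 Å. The forecast of 2.50 Å for C9-O8 is 0.38 Å longer than the calculated value. For comparison, the calculation gives C4-C5 measuring 1.56 Å at the product end of the path and C9-O8 measuring 1.46 Å.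

The remaining question is the look of the transition state, and charge and bond order are the measures taken up for it. By bond order is meant the Wiberg bond order in the IAO basis, by charge the IAO charge, at B3LYP-D3(BJ)/def2-SVP. Between the two molecules, partner A has given up 0.31 e of charge at the transition state, and partner B has taken up 0.31 e of charge at the transition state. The oxygen has O8 with a charge of -0.35 e at the reactant end of the path and then O8 with a charge of -0.47 e at the transition state. The carbon that it meets has C9 with a charge of -0.13 e at the reactant end of the path and then C9 with a charge of 0.00 e at the transition state. Within the ring of partner A the calculation has a C7-C6 bond order of 1.40, a C4-C7 bond order of 1.31 and a C6-C9 bond order of 1.46. The carbonyl group shows a C5-O8 bond order of 1.42. The forming bonds show a C4-C5 bond order of 0.50 and a C9-O8 bond order of 0.29. C4-C5 has covered 52% of the way to its product bond order, and C9-O8 has covered 32% of the way to its product bond order. The two forming bonds have made 42% of their change in bond order on average. The blind forecast that the transition state would be early does not hold: this is a central transition state.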